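`O/[C:4](=[CH:8]/[C-:6]=[NH2+:9])[CH:1]1O[CH2:7]1`

The bonds change within a ring of five atoms at the saddle point, and C1, C4, C8, C6 and C7 are its members. The starting molecule is `O/[C:4](=[CH:8]/[C-:6]=[NH2+:9])[CH:1]1O[CH2:7]1`. In it C1 and C7 belong, with an oxygen atom, to a three-membered ring as drawn. C1 carries the chain that runs through C4 and C8 to C6, and C6 bears a formal negative charge next to the positively charged N9.

What has to happen to reach `O[C:4]1=[CH:1]O[CH2:7][C:6]([NH2:9])=[CH:8]1`? C7-C1 breaks and C7-C6 forms, so the methylene carbon C7 passes from one end of the chain to the other while it keeps its oxygen. The oxygen stays bonded to C1 as well, and so a six-membered ring results as drawn. Along the chain, C4-C1 rises to a double bond, C4-C8 drops to a single bond, C6-C8 rises to a double bond and C6-N9 drops to a single bond. The formal charges are gone in the product.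

How high is the barrier for this shift of C7? A convention comes before any energy: barriers are counted from the minimum at the reactant end of the path; unless something else is named they are given in electronic energy, in the gas phase, at B3LYP-D3(BJ)/def2-SVP. At the level that supplied the saddle point and both minima, the step has a barrier in electronic energy above the minimum at the reactant end of the path at B3LYP-D3(BJ)/def2-SVP in the gas phase that comes to 43.6 kcal/mol. Where does the path end? The product side lies at a reaction energy in electronic energy between the minima at the two ends of the path at B3LYP-D3(BJ)/def2-SVP in the gas phase that comes to -46.0 kcal/mol.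

What changes when the same structures are evaluated with the related level that keeps the basis set? The single points yield a barrier in electronic energy above the minimum at the reactant end of the path at B3LYP/def2-SVP//B3LYP-D3(BJ)/def2-SVP in the gas phase that comes to 44.4 kcal/mol. As for the difference, set against B3LYP-D3(BJ)/def2-SVP, B3LYP/def2-SVP//B3LYP-D3(BJ)/def2-SVP moves the barrier, counted from the minimum at the reactant end of the path, by 0.9 kcal/mol, which counts as about the same, both in electronic energy in the gas phase. For the two ends of the path this level has a reaction energy in electronic energy between the minima at the two ends of the path at B3LYP/def2-SVP//B3LYP-D3(BJ)/def2-SVP in the gas phase that comes to -44.5 kcal/mol.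

What does the next level in the series say about the climb? Here the step shows a barrier in electronic energy above the minimum at the reactant end of the path at M06-2X/def2-TZVP//B3LYP-D3(BJ)/def2-SVP in the gas phase that comes to 47.4 kcal/mol. In the comparison, set against B3LYP-D3(BJ)/def2-SVP, M06-2X/def2-TZVP//B3LYP-D3(BJ)/def2-SVP raises the barrier, counted from the minimum at the reactant end of the path, by 3.9 kcal/mol, both in electronic energy in the gas phase. Between reactant and product it finds a reaction energy in electronic energy between the minima at the two ends of the path at M06-2X/def2-TZVP//B3LYP-D3(BJ)/def2-SVP in the gas phase that comes to -43.8 kcal/mol.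

One level remains, and the question is the same. Its single points lead to a barrier in electronic energy above the minimum at the reactant end of the path at ωB97M-V/def2-TZVP//B3LYP-D3(BJ)/def2-SVP in the gas phase that comes to 47.9 kcal/mol. The two ends of the path are separated by a reaction energy in electronic energy between the minima at the two ends of the path at ωB97M-V/def2-TZVP//B3LYP-D3(BJ)/def2-SVP in the gas phase that comes to -42.9 kcal/mol. On the barrier, set against B3LYP-D3(BJ)/def2-SVP, ωB97M-V/def2-TZVP//B3LYP-D3(BJ)/def2-SVP raises the barrier, counted from the minimum at the reactant end of the path, by 4.3 kcal/mol, both in electronic energy in the gas phase.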